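Let us take the board slowly and begin with what is drawn. The step in front of us is `COC(=O)OC[C:3]#[CH:7].C[S:4][OH:2]>>COC(=O)OC[C:3](=[CH2:7])[S@@:4](C)=[O:2]`. In the left-hand molecule a triple bond joins C3 and C7. C7 is the terminal carbon and carries one hydrogen of its own. C3 carries a methylene group, and that methylene leads through an oxygen to the carbonyl carbon of a methyl carbonate group. The partner has S4 at its centre: S4 carries a methyl group and O2, and O2 carries H2. The step drawn here, read from left to right, is a syn addition of a sulfenic acid to an alkyne over five centres, giving the vinyl sulfoxide.

Now we set the two sides against each other. On the right, the former H2 is bonded to C7 and S4 is bonded to C3, with O2 still on S4. Two bonds form, C7-H2 and C3-S4, and one breaks, O2-H2. C3 and C7 are joined by a double bond on the right, and the S4-O2 bond has gone from single to double. The methyl group stays on S4 and the methylene group stays on C3. That leaves C3, C7, H2, O2 and S4 as the atoms to follow.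

We need two conventions on the board before we go along the path. For the energies, unless something else is named, barriers are counted from the complex of the two partners and given in electronic energy, in the gas phase, at B3LYP-D3(BJ)/def2-SVP. For the bonds, charges are IAO charges and bond orders are Wiberg bond orders in the IAO basis.

We turn to C7-H2, C3-S4 and O2-H2, the three bonds on our list, and once 4% of the stretch of the path in which the bonds change lies behind, the electronic energy at B3LYP-D3(BJ)/def2-SVP in the gas phase has come to 9.4 kcal/mol above the complex of the two partners; C7-H2 measures 1.88 Å (bond order 0.07), C3-S4 measures 2.77 Å (0.08), O2-H2 measures 0.99 Å (0.79).

Where does the transition state lie on this path? The transition state lies at 52% of the stretch of the path in which the bonds change.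

How high does the path climb to reach it? The climb comes out as a barrier of 17.6 kcal/mol at B3LYP-D3(BJ)/def2-SVP in the gas phase, in electronic energy, above the complex of the two partners. The calculation also gives a barrier of 19.8 kcal/mol at ωB97M-V/def2-TZVP//B3LYP-D3(BJ)/def2-SVP in the gas phase, in electronic energy, above the complex of the two partners.

Is this transition state early or late? Early or late is judged here by the bond orders: on average the three forming and breaking bonds have come 39% of their way at the transition state (early under 40%, late over 60%), which makes it early; the place on the way, in per cent of the stretch, is a second measure. The path has a single stage.

Our attention goes to H2, the atom that passes from O2 to C7. C7-H2 and O2-H2 are about equally far along at the transition state.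

We return to the same three bonds, C7-H2, C3-S4 and O2-H2: once 77% of the stretch of the path in which the bonds change lies behind, the electronic energy at B3LYP-D3(BJ)/def2-SVP in the gas phase has come to 2.4 kcal/mol above the complex of the two partners; C7-H2 measures 1.12 Å (bond order 0.82), C3-S4 measures 2.18 Å (0.66), O2-H2 measures 1.70 Å (0.11).

The path goes on beyond the point at 77% of that stretch: the energy there is still 18.6 kcal/mol above the minimum at the product end of the path. The step comes out with a -16.2 kcal/mol reaction energy at B3LYP-D3(BJ)/def2-SVP in the gas phase, in electronic energy, between the minima at the two ends of the path. Oxidised sulfur needs a larger basis than def2-SVP. On the same geometries the more reliable ωB97M-V/def2-TZVP gives this step a reaction energy of -24.3 kcal/mol.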